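Here is what the forecaster saw, and all it saw: `CC[N+:3](C)([O-:8])[CH3:4].C[CH3:1]>>C[CH2:1][CH3:4].CC[N:3](C)[OH:8]`. To the forecaster, nothing in this drawing would be a good nucleophile or a good proton source, but it was mistaken on the first count, since the oxygen of the amine N-oxide is a good nucleophile. Partner A is `CC[N+:3](C)([CH3:4])[O-:8]`, which bears N3, C4 and O8, and partner B is `C[CH3:1]`, which bears C1 and H1. You can read the changes off the structures yourself: C1-C4 and O8-H1 form, while N3-C4 and H1-C1 break. The methyl group C4 goes from N3 to C1, and H1 goes from C1 to O8.

What should such a step cost? The forecaster reasoned that partner B would offer only strong, unactivated carbon-hydrogen bonds and no lone pairs. It thought that the oxygen of partner A could not deprotonate an alkane on its own. It expected the methyl group to pass through an inverted geometry while H1 was being pulled from a saturated carbon. The forecaster concluded that the step should be among the slowest conceivable, and it guessed a figure for the barrier.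

And the transition state? The forecaster pictured C4 roughly midway between N3 and C1. It expected C1-C4 to be long at that point, since carbon-carbon bonding in a backside transfer should begin at a stretched distance. It expected H1-C1 to be stretched but unbroken, since the hydrogen would be moving toward an oxygen close at hand. The forecaster assumed that bond making and bond breaking would be equally advanced, and it concluded that the transition state should be central.

Now to the calculation. You need the ground rules before any energy: barriers are counted from the complex of the two partners; unless something else is named they are given in electronic energy, in the gas phase, at ωB97M-V/def2-TZVP//B3LYP-D3(BJ)/def2-SVP. The path runs in one stage, and the saddle point has a single imaginary frequency of 706i cm-1.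

What does it cost to bend the two partners into the shape of that saddle point? The 57.6 kcal/mol of electronic energy to distort partner A, the 41.7 kcal/mol of electronic energy to distort partner B and the electronic interaction energy of -33.5 kcal/mol between them add up to the barrier of 65.8 kcal/mol in electronic energy above the separated molecules at B3LYP-D3(BJ)/def2-SVP in the gas phase. Look at the frontier orbitals next. Partner A has the HOMO of partner A at -5.1 eV at B3LYP-D3(BJ)/def2-SVP, and partner B has the HOMO of partner B at -9.3 eV at B3LYP-D3(BJ)/def2-SVP. The gap from the HOMO of partner A to the LUMO of partner B at B3LYP-D3(BJ)/def2-SVP, 6.9 eV, is smaller than the gap from the HOMO of partner B to the LUMO of partner A at B3LYP-D3(BJ)/def2-SVP, 10.3 eV. For the climb out of the complex, the calculation arrives at an 82.6 kcal/mol barrier in electronic energy above the complex of the two partners at ωB97M-V/def2-TZVP//B3LYP-D3(BJ)/def2-SVP in the gas phase. The blind forecast of 70.0 kcal/mol for the barrier in electronic energy above the complex of the two partners at ωB97M-V/def2-TZVP//B3LYP-D3(BJ)/def2-SVP in the gas phase was 12.6 kcal/mol too low.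

Now the geometry, bond by bond. What of C1-C4? Its end point is a C1-C4 distance of 1.53 Å at the product end of the path, and the saddle point has a C1-C4 distance of 2.44 Å at the transition state. The forecast of 2.15 Å for C1-C4 was 0.29 Å too short. The hydrogen comes next. The bond it leaves starts from an H1-C1 distance of 1.10 Å at the reactant end of the path and stands at an H1-C1 distance of 1.49 Å at the transition state. The forecast of 1.45 Å for H1-C1 was 0.04 Å too short, which counts as a hit. The methyl group's old bond begins with an N3-C4 distance of 1.50 Å at the reactant end of the path and stands at an N3-C4 distance of 2.29 Å at the transition state. On the oxygen side, the optimised structure has an O8-H1 distance of 1.10 Å.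

A definition comes next: by bond order is meant the Wiberg bond order in the IAO basis, by charge the IAO charge, at B3LYP-D3(BJ)/def2-SVP. How far has each bond come? C1-C4 has made 44% of its change in bond order at the transition state, and O8-H1 has made 63% of its change in bond order. N3-C4 has made 68% of its change in bond order, and H1-C1 has made 66% of its change in bond order. On average the four forming and breaking bonds stand at 60% of their change in bond order, and the computed structure carries a synchronicity of 0.91 at the transition state.

Which way does charge run between the partners? Partner A has taken up 0.12 e of charge at the transition state, and partner B has given up 0.12 e of charge at the transition state. The oxygen carries -0.71 e on O8 at the reactant end of the path and -0.46 e on O8 at the transition state.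

Where on the path, then, does the saddle point sit? The blind forecast that the transition state would be central does not hold: the saddle point is late.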